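`C[C:3]([CH3:4])=[C:5](C)[C:9](C1OCCO1)=[O:6]`

A: Look at the reactant first. C3 carries two methyl groups, and C4 is one of them. C3 is double-bonded to C5, which bears a methyl group of its own and C9. C9 is the carbonyl carbon, with O6 on it and a dioxolane ring beside it.

B: And the step as drawn?

A: It runs `C[C:3]([CH3:4])=[C:5](C)[C:9](C1OCCO1)=[O:6]>>C[C:3](=[CH2:4])/[C:5](C)=[C:9](/C1OCCO1)[OH:6]`.

B: Name it.

A: As drawn, from left to right, this step is a [1,5] sigmatropic shift of hydrogen from a methyl group, cis to the carbonyl group, to the oxygen of an enone or enal, giving a dienol.

B: Which bonds change?

A: H4-C4 breaks and H4-O6 forms. C4-C3 rises to a double bond and C5-C9 rises to a double bond. C3-C5 drops to a single bond and C9-O6 drops to a single bond.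

B: What would one expect of the climb from the structures alone?

A: The forecaster reasoned that a strong carbon-hydrogen bond breaks on the way to the saddle point. It reasoned that the forming oxygen-hydrogen bond would repay that cost only in part.

B: And the product?

A: The forecaster expected the dienol to lie above the enone. It argued that the carbonyl would be lost, and that the extended conjugation of the dienol would recover only some of that cost.

B: Then to the calculation. Which energy do we quote?

A: Energies are given in electronic energy at ωB97M-V/def2-TZVP//B3LYP-D3(BJ)/def2-SVP in the gas phase and a barrier is counted from the reactant at its lowest located minimum, unless something else is named.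

B: How high is the saddle point?

A: The calculation gives a 29.6 kcal/mol barrier at ωB97M-V/def2-TZVP//B3LYP-D3(BJ)/def2-SVP in the gas phase, in electronic energy, above the reactant at its lowest located minimum. The blind forecast of 33.0 kcal/mol for the barrier in electronic energy above the reactant at its lowest located minimum at ωB97M-V/def2-TZVP//B3LYP-D3(BJ)/def2-SVP in the gas phase was 3.4 kcal/mol too high.

B: What do other levels give on the same geometries?

A: One set of structures, the saddle point and the minima on both sides as optimised at B3LYP-D3(BJ)/def2-SVP, gives a barrier in electronic energy above the reactant at its lowest located minimum in the gas phase of 26.6 kcal/mol at B3LYP-D3(BJ)/def2-SVP, 32.0 kcal/mol at M06-2X/6-31G(d), 25.4 kcal/mol at PBE0-D3(BJ)/def2-TZVP and 29.6 kcal/mol at ωB97M-V/def2-TZVP.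

B: And set against the geometry's own level?

A: In electronic energy in the gas phase, the change from B3LYP-D3(BJ)/def2-SVP to M06-2X/6-31G(d)//B3LYP-D3(BJ)/def2-SVP raises the barrier, counted from the reactant at its lowest located minimum, by 5.4 kcal/mol. In electronic energy in the gas phase, the change from B3LYP-D3(BJ)/def2-SVP to PBE0-D3(BJ)/def2-TZVP//B3LYP-D3(BJ)/def2-SVP lowers the barrier, counted from the reactant at its lowest located minimum, by 1.2 kcal/mol.

B: What happens with a continuum in place of the gas phase?

A: At B3LYP-D3(BJ)/def2-SVP, in electronic energy, a conductor-like polarizable continuum model of acetonitrile in place of the gas phase moves the barrier, counted from the reactant at its lowest located minimum, by 0.6 kcal/mol: the two values count as about the same.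

B: And the other acetonitrile model?

A: At B3LYP-D3(BJ)/def2-SVP, in electronic energy, the SMD (solvation model based on density) continuum model of acetonitrile in place of the gas phase moves the barrier, counted from the reactant at its lowest located minimum, by 0.5 kcal/mol: the two values count as about the same.

B: Toluene?

A: At B3LYP-D3(BJ)/def2-SVP, in electronic energy, a conductor-like polarizable continuum model of toluene in place of the gas phase moves the barrier, counted from the reactant at its lowest located minimum, by 0.3 kcal/mol: the two values count as about the same. At B3LYP-D3(BJ)/def2-SVP, in electronic energy, the SMD (solvation model based on density) continuum model of toluene in place of the gas phase moves the barrier, counted from the reactant at its lowest located minimum, by 0.3 kcal/mol: the two values count as about the same.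

B: Where does the step lead?

A: The step has a reaction energy of 10.6 kcal/mol at B3LYP-D3(BJ)/def2-SVP in the gas phase, in electronic energy, between the minima at the two ends of the path. It has a reaction energy of 9.2 kcal/mol at ωB97M-V/def2-TZVP//B3LYP-D3(BJ)/def2-SVP in the gas phase, in electronic energy, between the minima at the two ends of the path. The dienol has a reaction energy of 9.2 kcal/mol at ωB97M-V/def2-TZVP//B3LYP-D3(BJ)/def2-SVP in the gas phase, in electronic energy, between the reactant and the product, each at its lowest located minimum. The blind forecast of 8.0 kcal/mol for the reaction energy in electronic energy between the reactant and the product, each at its lowest located minimum at ωB97M-V/def2-TZVP//B3LYP-D3(BJ)/def2-SVP in the gas phase was 1.2 kcal/mol too low, which counts as a hit.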